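What could the forecaster see, and what not? It saw the two drawn structures, the list of bonds that change, and the question. It saw no number. I put myself in the same seat and read the drawing.

The reactant is `[H]/[N:6]=[C:5](\[C-:1]=C)[N+:7](C)(N)[CH3:3]`. The product is `[H]/[N:6]=[C:5](\[C:1](=C)[CH3:3])[N:7](C)N`. I commit to the charges as drawn. C1 carries a formal negative charge. N7 carries a formal positive charge. C5 sits between them and is bonded to both. C5 also holds a double bond to N6. C3 is a methyl carbon on N7. In the product that methyl carbon stands on C1, and no formal charge is drawn anywhere.

Two bonds, then. C3-C1 forms. C3-N7 breaks. I count the ring that the reacting atoms make: N7, C5, C1, C3. Four atoms.

Now the forecaster's reasoning, kept apart from mine. The forecaster reasoned that cancelling the two opposite charges should make the reaction strongly exothermic. It pictured the anionic carbon attacking the methyl group while the bond to nitrogen lengthens. The forecaster thought that the small ring would spoil the alignment of that attack, and that this should push the barrier up. It reasoned that the attraction between the two charged centres should pull the barrier down again. The forecaster judged the nitrogen to be a reasonable leaving group once neutral, and it thought the anionic carbon would be a moderately soft nucleophile. Weighing these, it guessed its value for the barrier.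

On the look of the transition state the forecaster argued from the energy it expected to be released. A strongly exothermic step should have a transition state that resembles the reactant. The breaking bond to nitrogen was expected to be only a little stretched there. The forming bond to carbon was expected to be still long. The forecaster concluded that the transition state would be early.

That is the forecast. Next I need to know whose numbers I am about to read.

The energies are electronic energies at B3LYP-D3/TZVP in the gas phase, each side as the set optimised it: the energies and the saddle point come from the RGD1 data set, which assigned the saddle point to this reaction with a trained classifier and reports no path followed from it at a DFT level. Ours are the bond orders (Wiberg, IAO basis) and the IAO charges, at B3LYP-D3(BJ)/def2-SVP on the set's geometries.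

I take the geometry of the ring at the saddle point. The calculation gives lengths of 2.34 Å for C3-C1 and 2.07 Å for C3-N7 at the transition state. Beside the lengths I set the bond orders, and the calculation gives a bond order of 0.44 for C3-C1 and a bond order of 0.43 for C3-N7. On how far each has come: C3-C1 has made 43% of its change in bond order, and C3-N7 has made 56% of its change in bond order. On the pair: on average the two forming and breaking bonds stand at 50% of their change in bond order. The calculation also gives a synchronicity of 0.86 at the transition state.

The two flanking bonds come next. For them the calculation gives a bond order of 1.20 for C5-C1 at the transition state and a bond order of 1.76 for C5-N6. For the charges it gives C1 with a charge of -0.23 e, C3 with a charge of -0.32 e and N7 with a charge of 0.01 e.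

Now the energies. How high is the climb? The calculation gives a 41.6 kcal/mol barrier above the reactant. For the whole step it gives a reaction energy that comes to -60.3 kcal/mol. For the way back it gives a reverse barrier of 101.8 kcal/mol above the product.

I go through the items one at a time. On the forming bond: the blind forecast of 2.30 Å for C3-C1 at the transition state was 0.04 Å too short, which counts as a hit. On the breaking bond: the forecast of 2.02 Å for C3-N7 was 0.05 Å too short, which counts as a hit. On the position of the transition state: the blind forecast that the transition state would be early does not hold: the transition state is central. On the height of the barrier: the blind forecast of 28.0 kcal/mol for the barrier was 13.6 kcal/mol too low.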